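`CC[N:3]=[N+:2]=[N-:5].Clc1ccc([C:4]#[CH:9])cc1`

The ring in which the bonds change is the ring of the reacting atoms at the saddle point: five atoms, N3, N2, N5, C9 and C4, in the step `CC[N:3]=[N+:2]=[N-:5].Clc1ccc([C:4]#[CH:9])cc1>>CC[n:3]1[n:2][n:5][cH:9][c:4]1-c1ccc(Cl)cc1`. As drawn, from left to right, this step is a 1,3-dipolar cycloaddition of an azide to an alkyne.

Which atoms carry what? In `CC[N:3]=[N+:2]=[N-:5]` the ethyl group stands on N3, and N2 is bonded to both N3 and N5. In `Clc1ccc([C:4]#[CH:9])cc1` C4 carries the chlorophenyl ring and C9 carries the terminal hydrogen. Two bonds form: N3-C4 is one new bond, and N5-C9 is the other. In `CC[n:3]1[n:2][n:5][cH:9][c:4]1-c1ccc(Cl)cc1` the ethyl group on N3 and the chlorophenyl ring on C4 stand on neighbouring atoms of the new ring.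

The saddle point and the minima on both sides were optimised at B3LYP-D3(BJ)/def2-SVP, and every other level here is a single point on those geometries. How high is the barrier for this step at the level of the optimisation? The level is B3LYP-D3(BJ)/def2-SVP in the gas phase and the energies are given in electronic energy, unless something else is named; a barrier is counted from the separated molecules. For the climb to the saddle point, the calculation arrives at a 12.7 kcal/mol barrier in electronic energy above the separated molecules at B3LYP-D3(BJ)/def2-SVP in the gas phase.

What do the other levels give for this saddle point, taken one functional after another? The same functional with the other basis set yields a 16.6 kcal/mol barrier in electronic energy above the separated molecules at B3LYP-D3(BJ)/def2-TZVP//B3LYP-D3(BJ)/def2-SVP in the gas phase. The next functional brings a 16.2 kcal/mol barrier in electronic energy above the separated molecules at ωB97X-D/def2-SVP//B3LYP-D3(BJ)/def2-SVP in the gas phase. With the other basis set, that functional brings a 20.3 kcal/mol barrier in electronic energy above the separated molecules at ωB97X-D/def2-TZVP//B3LYP-D3(BJ)/def2-SVP in the gas phase. The remaining single point yields an 18.3 kcal/mol barrier in electronic energy above the separated molecules at ωB97M-V/def2-TZVP//B3LYP-D3(BJ)/def2-SVP in the gas phase.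

What separates the two sides of the reaction? The level of the optimisation has a reaction energy in electronic energy between the separate, relaxed molecules of the two sides at B3LYP-D3(BJ)/def2-SVP in the gas phase that comes to -73.9 kcal/mol. Its single point with the other basis set has a reaction energy in electronic energy between the separate, relaxed molecules of the two sides at B3LYP-D3(BJ)/def2-TZVP//B3LYP-D3(BJ)/def2-SVP in the gas phase that comes to -65.9 kcal/mol. The next two entries are a reaction energy in electronic energy between the separate, relaxed molecules of the two sides at ωB97X-D/def2-SVP//B3LYP-D3(BJ)/def2-SVP in the gas phase that comes to -81.3 kcal/mol and a reaction energy in electronic energy between the separate, relaxed molecules of the two sides at ωB97X-D/def2-TZVP//B3LYP-D3(BJ)/def2-SVP in the gas phase that comes to -73.5 kcal/mol. The remaining single point has a reaction energy in electronic energy between the separate, relaxed molecules of the two sides at ωB97M-V/def2-TZVP//B3LYP-D3(BJ)/def2-SVP in the gas phase that comes to -74.3 kcal/mol.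

How far does each barrier lie from the one at the level of the optimisation? Taking the levels in the same order, from B3LYP-D3(BJ)/def2-SVP to B3LYP-D3(BJ)/def2-TZVP//B3LYP-D3(BJ)/def2-SVP the barrier, counted from the separated molecules, rises by 3.9 kcal/mol; both barriers are in electronic energy in the gas phase. For the next level, from B3LYP-D3(BJ)/def2-SVP to ωB97X-D/def2-SVP//B3LYP-D3(BJ)/def2-SVP the barrier, counted from the separated molecules, rises by 3.5 kcal/mol; both barriers are in electronic energy in the gas phase. Then comes the same functional with the other basis set: from B3LYP-D3(BJ)/def2-SVP to ωB97X-D/def2-TZVP//B3LYP-D3(BJ)/def2-SVP the barrier, counted from the separated molecules, rises by 7.6 kcal/mol; both barriers are in electronic energy in the gas phase. For the remaining level, from B3LYP-D3(BJ)/def2-SVP to ωB97M-V/def2-TZVP//B3LYP-D3(BJ)/def2-SVP the barrier, counted from the separated molecules, rises by 5.6 kcal/mol; both barriers are in electronic energy in the gas phase.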